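`F[B-:5](F)([CH2:3][CH:4]=[CH2:2])[N+:8](Cc1ccc(Cl)cc1)=[CH2:9]`

Read from left to right, the drawing places an allyl group and two fluorine atoms on boron B5, and a para-chlorobenzyl group on nitrogen N8, with a methylene end at C9: `F[B-:5](F)([CH2:3][CH:4]=[CH2:2])[N+:8](Cc1ccc(Cl)cc1)=[CH2:9]>>F[B:5](F)[N:8](Cc1ccc(Cl)cc1)[CH2:9][CH2:2][CH:4]=[CH2:3]`. As drawn, from left to right, this step is a transfer of the allyl group from boron to the imine carbon within the adduct of an allylborane with an imine, over a ring of six, giving an aminoborane.

The reactant is one molecule with two formal charges, a negative one on B5 and a positive one on N8. Its allyl group is joined to boron through the methylene carbon C3, with C4 as the central carbon and C2 as the terminal methylene of the carbon-carbon double bond. N8 and C9 share the double bond of the imine unit. No alkyl or aryl substituent stands on C2, C3, C4 or C9; each of these carries only hydrogen beside the atoms of the reacting chain.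

The product is also one molecule, and it bears no formal charges: it is an aminoborane, with three bonds at B5 where the reactant has four. The new bond is C2-C9, between the terminal methylene of the allyl group and the imine carbon. C3-B5 breaks. C4-C3 rises to a double bond, C2-C4 drops to a single bond, and N8-C9 drops to a single bond. The allyl group is bonded through C3 on the reactant side and through C2 on the product side, where C3 is the terminal methylene of the double bond.

Throughout this class one molecule becomes another; everything here is at B3LYP-D3(BJ)/def2-SVP in the gas phase, the geometries and harmonic frequencies too; both reaction energies are taken between the reactant and the product, each at its lowest located minimum, the reactant side's energy being taken off the product side's. The electronic reaction energy of this step, -24.7 kcal/mol, becomes -22.9 kcal/mol with zero-point energy: the correction amounts to +1.8 kcal/mol. Zero-point energy is what vibrations hold even at absolute zero, and the correction is its change from the reactant side to the product side; as many molecules leave as entered, and what changes is how stiff the vibrations are. Over 17,607 computed steps of every class in which one molecule becomes another (up to 26 non-hydrogen atoms), the corrections centre on a median of 0.0 kcal/mol, with four in five between -0.9 kcal/mol and +1.9 kcal/mol; a step of an unknown class can go by the rule by the count of molecules: its electronic reaction energy alone, with a margin of 1.9 kcal/mol. In this class by itself 192 steps are counted: a median correction of +1.8 kcal/mol, with four in five from +1.5 kcal/mol to +2.1 kcal/mol; this step lies inside that range. On a further step of the class the estimate of the reaction energy with zero-point energy is its electronic reaction energy plus 1.8 kcal/mol, with a margin of 0.3 kcal/mol, that range's farthest reach from its median, which covers at least four in five of the counted steps; neither margin says how accurate a reaction energy is at this level: each measures the spread of the correction. Worked on this step, the rule by the count of molecules keeps -24.7 kcal/mol; the calculation has -22.9 kcal/mol; the two lie 1.8 kcal/mol apart, inside the count's margin of 1.9 kcal/mol. The class's rule on this step: -24.7 kcal/mol plus 1.8 kcal/mol gives -22.9 kcal/mol, which is the computed value to the tenth; on this step the class's rule is the closer of the two.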